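The question: how does the step `C[Si](C)(C)C[C@@H:7]1[C:9](C)=[CH:3][C:5]1=O>>C[Si](C)(C)C/[CH:7]=[C:9](/C)[CH:3]=[C:5]=O` change its bonds, where does its transition state lie, and how high is its barrier?

C5-C7 is the one bond that has to break, and no bond forms between atoms that start apart. C5-C3 rises to a double bond, C9-C7 rises to a double bond, and C3-C9 drops to a single bond. C5 carries the carbonyl oxygen and keeps it, and in the product it is the central carbon of the ketene unit. C7 bears a hydrogen and the trimethylsilylmethyl group, C9 bears a methyl group, and C3 bears a hydrogen. The reactant holds a four-membered ring, and the product is an open chain.

As drawn, from left to right, this step is an electrocyclic ring opening of a cyclobutenone to a vinylketene.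

Two things are open at this point. How long is C5-C7 at the saddle point, and how far have the bonds around the ring changed by then? The optimised structures have C5-C7 at 1.57 Å at the reactant end of the path and C5-C7 at 2.11 Å at the transition state. To say how far a bond has changed, bond orders are Wiberg bond orders in the IAO basis and charges are IAO charges, at B3LYP-D3(BJ)/def2-SVP. C5-C7 has made 58% of its change in bond order at the transition state, and the same structure has a bond order of 0.41 for C5-C7. Around the rest of the ring, the calculation places a bond order of 1.36 for C5-C3, a bond order of 1.31 for C9-C7 and a bond order of 1.36 for C3-C9.

Does charge collect at either end of the breaking bond? At the carbonyl end the path shows C5 with a charge of 0.37 e at the reactant end of the path and C5 with a charge of 0.40 e at the transition state. At the other end it shows C7 with a charge of -0.15 e at the reactant end of the path and C7 with a charge of -0.21 e at the transition state.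

Where does this saddle point lie between reactant and product, and how does the path run? This is a central transition state, and the path runs in one stage.

Now the height. Unless something else is named, an energy here is an electronic energy at PBE0-D3(BJ)/def2-TZVP on geometries from B3LYP-D3(BJ)/def2-SVP in the gas phase, and a barrier is counted from the reactant at its lowest located minimum. The calculation gives a barrier in electronic energy above the reactant at its lowest located minimum at PBE0-D3(BJ)/def2-TZVP//B3LYP-D3(BJ)/def2-SVP in the gas phase that comes to 31.8 kcal/mol.

What does a continuum medium around the molecule do to this number? The barrier, counted from the reactant at its lowest located minimum, rises by 1.1 kcal/mol on the way from the gas phase into the SMD (solvation model based on density) continuum model of acetonitrile, at B3LYP-D3(BJ)/def2-SVP, in electronic energy. The barrier, counted from the reactant at its lowest located minimum, moves by 0.6 kcal/mol, which counts as about the same, on the way from the gas phase into the SMD (solvation model based on density) continuum model of toluene, at B3LYP-D3(BJ)/def2-SVP, in electronic energy.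

Where does the step end? The opening comes with a reaction energy of 0.9 kcal/mol in electronic energy between the reactant and the product, each at its lowest located minimum at PBE0-D3(BJ)/def2-TZVP//B3LYP-D3(BJ)/def2-SVP in the gas phase.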